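Take the reaction as drawn, and start with the groups on its reacting atoms: `FC(F)(F)C(F)(F)[C:7](CCC/[CH:5]=[CH:2]/[CH:1]=[CH2:8])=[CH2:3]>>FC(F)(F)C(F)(F)[C@:7]12CCC[C@@H:5]1[CH:2]=[CH:1][CH2:8][CH2:3]2`. The step drawn here, read from left to right, is an intramolecular Diels-Alder reaction.

What sits on C7? You find the pentafluoroethyl group there, a tether of three methylene groups, and a double bond to C3. Where does that tether lead? It runs to C5, which carries one hydrogen. C3 and C8 are methylene ends, each with two hydrogens, and C1 and C2 carry one hydrogen each.

So what is the molecule on the left? It is an open chain with three double bonds. Two of them, C2-C5 and C8-C1, are joined through the single bond C1-C2. The third, C3-C7, stands at the other end of the tether.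

And on the right? You have a bicyclic molecule with a five-membered ring and a six-membered ring, and the pentafluoroethyl group stands on the ring-fusion carbon C7. The five-membered ring holds C5, C7 and the three tether carbons. The six-membered ring runs through C7, C5, C2, C1, C8 and C3, and the two rings share C5-C7.

Which bonds are new? Two bonds form: C8-C3 and C5-C7. Which are gone? No single bond of the reactant is gone; what changes is the double bonds. C2-C5, C8-C1 and C3-C7 each drop to a single bond, and C1-C2 rises to a double bond. C5 and C7 are stereocentres in the product, each drawn with a defined configuration.

Electronic energies in the gas phase are used throughout; the geometries come from B3LYP-D3(BJ)/def2-SVP and stay the same at both levels; reaction energies are differences between the reactant and the product, each at its lowest located minimum. The reaction energy of this step is -25.6 kcal/mol at B3LYP-D3(BJ)/def2-SVP, -17.6 kcal/mol at B3LYP-D3(BJ)/def2-TZVP; that is a shift of +8.0 kcal/mol. For this class (360 counted steps), the median shift is +6.1 kcal/mol, with eight of ten between +5.0 kcal/mol and +7.9 kcal/mol; this step is among those counted and lies over that span. With a further step of this class in hand, the class's rule gives that step's reaction energy at B3LYP-D3(BJ)/def2-TZVP as the one at B3LYP-D3(BJ)/def2-SVP plus 6.1 kcal/mol; 1.8 kcal/mol is the margin, as far as that span reaches from the median; the margin is on the shift between the two levels alone, not on how accurate either level is. For this step the rule yields -25.6 kcal/mol plus 6.1 kcal/mol, that is -19.5 kcal/mol, against -17.6 kcal/mol at B3LYP-D3(BJ)/def2-TZVP; the two values lie 1.9 kcal/mol apart, outside the margin. For steps of this kind the more reliable ωB97M-V/def2-TZVP puts the reaction energy about 10 kcal/mol lower than B3LYP-D3(BJ)/def2-TZVP does, which would make it about -28 kcal/mol for this step.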